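The bonds that have to be made and broken are read from the labelled reaction `CC(=O)OC[C@@H:1](C)[C:4](=O)[N:7]=[N+:9]=[N-:2]>>CC(=O)OC[C@@H:1](C)[N:7]=[C:4]=O.[N:9]#[N:2]`. As drawn, from left to right, this step is a Curtius rearrangement. On the product side C1-N7 is new, while C1-C4 and N7-N9 are gone. The left side holds a single molecule, an acyl azide. Its azide chain runs N7, N9, N2, with a formal positive charge on N9 and a formal negative charge on N2, and N7 is joined to the carbonyl carbon C4. C4 is bonded in turn to C1. C1 is a stereocentre that carries one hydrogen, a methyl group and a methylene carbon, and that methylene carbon bears the oxygen of an acetate ester. The right side holds two molecules. One is an isocyanate, in which C1 passes from C4 to N7 and the chain runs from C1 through N7 and C4 to the terminal oxygen. N7 now has C1 and C4 as its two neighbours, and C4-N7 rises to a double bond. The other is dinitrogen, made of N9 and N2 alone and uncharged as drawn, and N9-N2 rises to a triple bond. A reaction energy is the difference between the separate, relaxed molecules of the two sides; the energies are electronic, in the gas phase; the two levels differ in how the energy is computed, not in the structures: the geometries are those of B3LYP-D3(BJ)/def2-SVP. At B3LYP-D3(BJ)/def2-SVP this step's reaction energy is -45.9 kcal/mol; at B3LYP-D3(BJ)/def2-TZVP it is -50.7 kcal/mol, a shift of -4.8 kcal/mol. For this class (224 counted steps), shifts run from -5.4 kcal/mol to -4.5 kcal/mol in eight cases of ten, with a median of -4.8 kcal/mol; this step, one of those counted, lies inside that span. Given a further step of the class, the class's rule gives that step's reaction energy at B3LYP-D3(BJ)/def2-TZVP as the one at B3LYP-D3(BJ)/def2-SVP less 4.8 kcal/mol; 0.6 kcal/mol is the margin (how far that span reaches from its median); what the margin covers is the shift's spread among the counted steps, not the error of either level. Worked on this step, -45.9 kcal/mol less 4.8 kcal/mol makes -50.7 kcal/mol: the value at B3LYP-D3(BJ)/def2-TZVP, to the tenth.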